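Here is what I have: `C[S:8][O:6][CH2:5][C:2]#[C:3]c1ccccc1F>>C[S@@:8](=[O:6])[C:3](c1ccccc1F)=[C:2]=[CH2:5]`. On the left, a methyl group sits on S8. O6 joins S8 to the methylene carbon C5. C5 stands on C2, and C2 is triple-bonded to C3. C3 carries a phenyl ring with a fluorine on the ring carbon next to the point of attachment. On the right, S8 holds the methyl group, O6 and C3. C3 keeps its ring, and C2 stands between two double bonds. I count the changes. C3-S8 forms and C5-O6 breaks. The triple bond between C2 and C3 becomes a double bond. C2-C5 rises to a double bond, and O6-S8 rises to a double bond.

As drawn, from left to right, this step is a [2,3]-sigmatropic rearrangement of a propargylic sulfenate to an allenyl sulfoxide.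

The reacting atoms form a ring of five atoms at the transition state. What would one expect from the structures? The forecaster reasoned that the chain would need to fold so that S8 could reach C3. It mistakenly thought that the geometry of the triple bond would already place C3 near sulfur, but the alkyne is linear and must bend to bring C3 within reach. It expected the methylene end to be unhindered. For the energy of the step, the forecaster argued that a weak sulfur-oxygen single bond would give way to a strongly stabilized double bond. That should make the step clearly downhill. Turning the triple bond into an allene should take back part of that gain.

Now I need numbers. Energies are given in electronic energy at ωB97M-V/def2-TZVP//B3LYP-D3(BJ)/def2-SVP in the gas phase and a barrier is counted from the reactant at its lowest located minimum, unless something else is named.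

How high is the saddle point? The calculation gives a 23.5 kcal/mol barrier at ωB97M-V/def2-TZVP//B3LYP-D3(BJ)/def2-SVP in the gas phase, in electronic energy, above the reactant at its lowest located minimum. On this climb, the blind forecast of 20.0 kcal/mol for the barrier in electronic energy above the reactant at its lowest located minimum at ωB97M-V/def2-TZVP//B3LYP-D3(BJ)/def2-SVP in the gas phase proved 3.5 kcal/mol too low.

I go on to the other kinds of energy. Zero-point energy is the vibrational energy that a molecule keeps even in its lowest state. Including it, I write down a 21.7 kcal/mol barrier at ωB97M-V/def2-TZVP//B3LYP-D3(BJ)/def2-SVP in the gas phase, in electronic energy with zero-point energy, above the reactant at its lowest located minimum. Enthalpy is next, and I note a 21.4 kcal/mol barrier at ωB97M-V/def2-TZVP//B3LYP-D3(BJ)/def2-SVP in the gas phase, in enthalpy, above the reactant at its lowest located minimum. Free energy brings a 23.6 kcal/mol barrier at ωB97M-V/def2-TZVP//B3LYP-D3(BJ)/def2-SVP in the gas phase, in free energy (harmonic, 1 atm), above the reactant at its lowest located minimum. With the Grimme treatment of the low modes I have a 22.6 kcal/mol barrier at ωB97M-V/def2-TZVP//B3LYP-D3(BJ)/def2-SVP in the gas phase, in free energy (low modes after Grimme, 1 atm), above the reactant at its lowest located minimum.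

Now I change the standard state. The harmonic treatment stands at a 23.6 kcal/mol barrier at ωB97M-V/def2-TZVP//B3LYP-D3(BJ)/def2-SVP in the gas phase, in free energy (harmonic, 1 M), above the reactant at its lowest located minimum. The Grimme treatment stands at a 22.6 kcal/mol barrier at ωB97M-V/def2-TZVP//B3LYP-D3(BJ)/def2-SVP in the gas phase, in free energy (low modes after Grimme, 1 M), above the reactant at its lowest located minimum.

From where do I count? One molecule rearranges here. The minimum at the reactant end of the path is a starting point of its own. From it I read a 23.5 kcal/mol barrier at ωB97M-V/def2-TZVP//B3LYP-D3(BJ)/def2-SVP in the gas phase, in electronic energy, above the minimum at the reactant end of the path.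

Where does the step lead? The path ends with a -1.3 kcal/mol reaction energy at ωB97M-V/def2-TZVP//B3LYP-D3(BJ)/def2-SVP in the gas phase, in electronic energy, between the minima at the two ends of the path. I also record a -1.3 kcal/mol reaction energy at ωB97M-V/def2-TZVP//B3LYP-D3(BJ)/def2-SVP in the gas phase, in electronic energy, between the reactant and the product, each at its lowest located minimum. The geometry method has an 8.0 kcal/mol reaction energy at B3LYP-D3(BJ)/def2-SVP in the gas phase, in electronic energy, between the minima at the two ends of the path. The blind forecast of -16.0 kcal/mol for the reaction energy in electronic energy between the reactant and the product, each at its lowest located minimum at ωB97M-V/def2-TZVP//B3LYP-D3(BJ)/def2-SVP in the gas phase proved 14.7 kcal/mol too low.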